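A: One group differs between `N#[C:4][O:6]C[C:8](N)=[O:7]` and `N#[C:4][O:6]C[C:8](=[O:7])O`: C8 carries an amino group in the one and a hydroxy group in the other. Everything around it stays as drawn.

B: Where does that place the change relative to the reacting atoms?

A: Directly on one of them. In `N#[C:4][O:6]C[C:8](N)=[O:7]>>N#[C:4][O:7][C@:8]1(N)C[O:6]1` the cyano carbon C4 passes from O6 to O7. The bond O6-C4 breaks, the bond C4-O7 forms, and the bond C8-O6 forms, giving a three-membered ring in the product. At the transition state the reacting atoms form a ring of four atoms.

B: How high is each barrier, then? And which bonds have moved at the top?

A: On conventions, what follows is electronic energy at ωB97M-V/def2-TZVP on geometries from B3LYP-D3(BJ)/def2-SVP in the gas phase wherever nothing else is named, with each barrier counted from the minimum at the reactant end of the path. According to the calculation, going from the amino member to the hydroxy member raises the barrier in electronic energy above the minimum at the reactant end of the path at ωB97M-V/def2-TZVP//B3LYP-D3(BJ)/def2-SVP in the gas phase by 12.9 kcal/mol, from 66.7 kcal/mol to 79.6 kcal/mol.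

B: The varied group stands on C8. What about the bond to that carbon?

A: A word on terms: the bond orders are of Wiberg's kind, in the IAO basis and the charges are IAO charges, at B3LYP-D3(BJ)/def2-SVP. For C8-O6, at the transition state of the amino member, C8-O6 is less advanced than C4-O7, and at the transition state of the amino member, O6-C4 is further along than C8-O6.

B: And the two bonds at C4 in that member?

A: The computed bond orders say that at the transition state of the amino member, C4-O7 and O6-C4 are about equally far along.

B: Now the hydroxy member, same questions.

A: There at the transition state of the hydroxy member, C4-O7 is further along than C8-O6, and O6-C4 is further along than C8-O6 at the transition state of the hydroxy member.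

B: Which quantities leave the two members side by side?

A: In the optimised saddle points the two members are about the same in the mean share of their change in bond order that the three forming and breaking bonds have made, the charge on O7, the charge on C4 and the synchronicity, all at the transition state.

B: Then the charge on the substituted carbon itself?

A: For that atom, the charge on C8 at the transition state of the amino member, 0.44 e, is more negative than that at the transition state of the hydroxy member, 0.56 e.

B: Where does each step end?

A: At the product end, the reaction energy in electronic energy between the minima at the two ends of the path at ωB97M-V/def2-TZVP//B3LYP-D3(BJ)/def2-SVP in the gas phase for the amino member, 31.0 kcal/mol, is lower than that for the hydroxy member, 32.7 kcal/mol.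

B: O6 gives up C4 and has yet to bind C8. What charge does it carry?

A: On that oxygen, the charge on O6 at the transition state of the hydroxy member, -0.53 e, is more positive than that at the transition state of the amino member, -0.58 e.

B: Does the charge on O6 go along with the barrier here?

A: In this pair the lower barrier in electronic energy above the minimum at the reactant end of the path at ωB97M-V/def2-TZVP//B3LYP-D3(BJ)/def2-SVP in the gas phase goes with the more negative charge on O6 at the transition state.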